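Drawn as `CC[N:8](/[CH:2]=[N:3]/C(F)F)[C:1](C)=O>>CC/[N:8]=[CH:2]/[N:3](C(F)F)[C:1](C)=O`, the reactant has three neighbours on N8: an ethyl group, the carbonyl carbon C1 of an acetyl group, and C2, a carbon that bears one hydrogen. C2 is double-bonded to N3, and the other substituent on N3 is a difluoromethyl group, whose carbon carries two fluorines and one hydrogen. As drawn, from left to right, this step is a 1,3-shift of an acyl group between the two nitrogens of an amidine. The reactant is an amidine acylated on N8, and the product is an amidine acylated on N3. C1 passes from N8 to N3: the C1-N8 bond breaks and the C1-N3 bond forms. Across the amidine carbon, N8-C2 rises to a double bond and C2-N3 drops to a single bond. In the product, N8 has two neighbours, the ethyl carbon and C2, while N3 has three: C2, C1 and the difluoromethyl carbon. Neither structure carries a formal charge. Barriers are heights above the reactant at its lowest located minimum; the structures are the gas-phase ones throughout, and a solvent model is laid on them in single-point calculations; the level is B3LYP-D3(BJ)/def2-SVP throughout, and the kind of energy is electronic. In the gas phase this step's barrier is 41.5 kcal/mol; in a conductor-like polarizable continuum model of toluene it is 41.6 kcal/mol: the change of medium shifts the barrier by +0.1 kcal/mol. In the class as counted, 86 steps, the median shift of the barrier is -1.1 kcal/mol; eight of ten lie between -2.0 kcal/mol and -0.4 kcal/mol; this step belongs to those counted and lies above that span. If a further step of this class is in question, the barrier in the conductor-like model of toluene is estimated as the one in the gas phase less 1.1 kcal/mol; the margin on that is 0.9 kcal/mol, the farthest that the span runs from its median; the margin speaks of the shift alone and leaves open whether the continuum model is right; at 0.9 kcal/mol the margin is over half of the median's 1.1 kcal/mol: the rule says which way the barrier shifts rather than how far. On the present step 41.5 kcal/mol less 1.1 kcal/mol comes out at 40.4 kcal/mol, and the calculation in the conductor-like model of toluene has 41.6 kcal/mol, so that 1.2 kcal/mol lies between the two, outside the margin; the barrier in the gas phase, left as it is, lies 0.1 kcal/mol from the value computed in the conductor-like model of toluene: nearer than the rule's estimate.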